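Start with the drawing: `CC/[CH:2]=[N+:9](\C)[CH2-:7].C/[CH:6]=[CH:3]\CC#N>>CC[C@@H:2]1[N:9](C)[CH2:7][C@H:6](C)[C@@H:3]1CC#N`. The dipole here carries an ethyl group on C2, a methyl group on N9 and a bare methylene end at C7. The alkene `C/[CH:6]=[CH:3]\CC#N` has a methyl group on C6 and a cyanomethyl group on C3. C2-C3 and C7-C6 form, C3-C6 and C2-N9 drop to single bonds, and the product holds a ring of five atoms.

The second member uses the same alkene with the acetyl dipole `[CH2-:7]/[N+:9](C)=[CH:2]/[C:8](C)=O`, and the acetyl group replaces the ethyl group. That group sits directly on C2, an atom that gains a bond. Its carbonyl carbon, C8, stands next to the reacting atoms.

From these structures the forecaster reasoned that the carbonyl would draw electron density out of the dipole and make it less nucleophilic toward a neutral alkene. It thought the carbonyl would also stiffen the dipole and make bending toward the alkene more costly. The ethyl dipole should stay reactive and add to an ordinary alkene with ease. The forecaster concluded that the ethyl member would have the lower barrier, and it guessed a size for the gap.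

Unless something else is named, barriers are counted from the separated molecules and given in electronic energy, in the gas phase, at ωB97M-V/def2-TZVP//B3LYP-D3(BJ)/def2-SVP. As for the order of the two members, the blind forecast that the ethyl member would have the lower barrier holds: the barrier in electronic energy above the separated molecules at ωB97M-V/def2-TZVP//B3LYP-D3(BJ)/def2-SVP in the gas phase for the acetyl member, 4.0 kcal/mol, is higher than that for the ethyl member, -3.9 kcal/mol. The blind forecast of 4.0 kcal/mol for the gap by which the ethyl member would lie below the other, both barriers taken in electronic energy above the separated molecules at ωB97M-V/def2-TZVP//B3LYP-D3(BJ)/def2-SVP in the gas phase, came out 3.9 kcal/mol too small. Counted member against member, the barrier in electronic energy above the separated molecules at ωB97M-V/def2-TZVP//B3LYP-D3(BJ)/def2-SVP in the gas phase of the ethyl member lies 7.9 kcal/mol below that of the acetyl member. Beside that, the barrier in electronic energy above the separated molecules at B3LYP-D3(BJ)/def2-SVP in the gas phase for the ethyl member, -7.9 kcal/mol, is lower than that for the acetyl member, -0.1 kcal/mol.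

Now to the transition states themselves. A word on terms: by bond order is meant the Wiberg bond order in the IAO basis, by charge the IAO charge, at B3LYP-D3(BJ)/def2-SVP. The transition state is early in both members.

The bond to ask about next is C2-C3, at the atom that carries the varied group. C2-C3 has covered 19% of the way to its product bond order at the transition state of the ethyl member, and C2-C3 has covered 24% of the way to its product bond order at the transition state of the acetyl member. The other new bond is C7-C6, at the methylene end. The share of its change in bond order that C7-C6 has made at the transition state of the ethyl member, 22%, is smaller than that at the transition state of the acetyl member, 37%. Within the ethyl member, at the transition state of the ethyl member, C7-C6 and C2-C3 are about equally far along.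

Where the step ends is the next question. The reaction energy in electronic energy between the separate, relaxed molecules of the two sides at ωB97M-V/def2-TZVP//B3LYP-D3(BJ)/def2-SVP in the gas phase for the acetyl member, -60.9 kcal/mol, is higher than that for the ethyl member, -77.5 kcal/mol.

Then the charges on the four carbons that take part. At the carbon carrying the varied group, the charge on C2 at the transition state of the acetyl member, -0.18 e, is more negative than that at the transition state of the ethyl member, -0.14 e. On the alkene side, the charge on C3 at the transition state of the acetyl member, -0.16 e, is more positive than that at the transition state of the ethyl member, -0.20 e, and the charge on C6 at the transition state of the acetyl member, -0.14 e, and that at the transition state of the ethyl member, -0.14 e, are about the same. At the methylene end, the charge on C7 at the transition state of the acetyl member, -0.19 e, is more positive than that at the transition state of the ethyl member, -0.30 e.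

Does the barrier go along with the charge on C7 here?

In this pair the lower barrier in electronic energy above the separated molecules at ωB97M-V/def2-TZVP//B3LYP-D3(BJ)/def2-SVP in the gas phase goes with the more negative charge on C7 at the transition state.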